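How high is the barrier when a ring nitrogen takes a methyl group from bromomethane?

Look at the step as drawn: `FC(F)(F)c1cc2n[n:5]cc(c2cc1)Nc1ccc(cn1)C(F)(F)F.[CH3:6][Br:7]>>[CH3:6][n+:5]1cc(c2c(n1)cc(cc2)C(F)(F)F)Nc1ccc(C(F)(F)F)cn1.[Br-:7]`. The step is a halide displacement at carbon by a pyridine-type nitrogen.

What can you read off the structures? On the left stand two neutral molecules; on the right stand a cation and a bromide anion. Which bonds change? Only two: N5-C6 forms, and C6-Br7 breaks.

Now look around the reacting atoms. C6 carries three hydrogens and the bromine. N5 stands in a six-membered ring with two adjacent nitrogens, and that ring is fused to a benzene ring. The ring neighbours of N5 are the second ring nitrogen and a carbon with one hydrogen. The next ring atom beyond that carbon bears the amine nitrogen, which links the fused system to a pyridine ring. A trifluoromethyl group stands on the benzene ring, and another on the pyridine ring. The substrate holds four nitrogen atoms, and the drawing puts the methyl group on N5 alone.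

So what do you need to ask? How long are the two bonds at the saddle point, how much bonding does each have there, and which partner gives up charge?

Take the lengths. For reference, the computation finds a C6-Br7 length of 1.94 Å in the path's first minimum, and N5-C6 measuring 1.46 Å at the product end. The saddle point shows lengths of 1.86 Å for N5-C6 and 2.53 Å for C6-Br7 at the saddle point.

What about the bonding? GFN2-xTB gave the Wiberg bond orders and the charges. The computed structure has an N5-C6 bond order of 0.52 at the saddle and a C6-Br7 bond order of 0.38.

And the charge? In the calculation, the substrate has given up charge at the transition state, and the bromomethane has taken up charge at the saddle point.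

That leaves the question you began with. The source of the energies and structures is a neural network potential named OrbMol v2. Barriers count from the isolated molecules, as gas-phase free energy (low modes after Grimme, 298 K, 1 atm), unless noted. So how high is it? This step has a barrier of 38.6 kcal/mol. One initial conformer lies behind the barrier. The potential was built to copy ωB97M-V in def2-TZVPD.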